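`[H]/[N:7]=[C:9](/C=O)[NH:4][CH3:8]`

Two bonds have to be dealt with: N7-H8 forms and C8-H8 breaks. That is what the drawn structures demand, and a sceptic begins there.

The reactant is `[H]/[N:7]=[C:9](/C=O)[NH:4][CH3:8]`. In it H8 is one of the hydrogens of the methyl carbon C8. C8 is bonded to the amine nitrogen N4, N4 is bonded to C9, and C9 carries the imine nitrogen N7 through a double bond as well as the aldehyde group. The product is `[O-]C=[C:9]([NH2:7])[NH:4][CH2+:8]`. There the former H8 is bonded to N7, which has become an amino nitrogen; C8 is drawn with a positive formal charge and the oxygen with a negative one. The whole event is the passage of one hydrogen from carbon to nitrogen within one molecule.

What has to be known? Where do the atoms stand, and what is the energy, at chosen places along the path? Do the two bonds to H8 change together or one after the other? Where on the path does the transition state lie? How high is the barrier?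

None of this can be discussed until the conventions are fixed. For the energies, the level is B3LYP-D3(BJ)/def2-SVP in the gas phase and the energies are given in electronic energy, unless something else is named; a barrier is counted from the minimum at the reactant end of the path. For the bonds, bond orders are Wiberg bond orders in the IAO basis.

Now the walk from the reactant end. The thing to watch is H8 and its distances to C8 and to N7. In the calculation, at 26% of the stretch of the path in which the bonds change the electronic energy at B3LYP-D3(BJ)/def2-SVP in the gas phase is 44.3 kcal/mol above the minimum at the reactant end of the path, with N7-H8 at 1.60 Å (bond order 0.21), C8-H8 at 1.28 Å (0.74).

The next thing to ask is where the top of the path is. The computed path settles it: the transition state lies at 43% of the stretch of the path in which the bonds change. What does the top cost? The path itself shows a barrier in electronic energy above the minimum at the reactant end of the path at B3LYP-D3(BJ)/def2-SVP in the gas phase that comes to 54.0 kcal/mol. A sceptic asks for a second opinion on the same geometries, and that single-point evaluation yields a barrier in electronic energy above the minimum at the reactant end of the path at ωB97M-V/def2-TZVP//B3LYP-D3(BJ)/def2-SVP in the gas phase that comes to 58.7 kcal/mol.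

Beyond the top the same two distances deserve another look, this time on the product side. What holds H8 there, and what is the energy? On that side, at 76% of the stretch of the path in which the bonds change the electronic energy at B3LYP-D3(BJ)/def2-SVP in the gas phase is 41.3 kcal/mol above the minimum at the reactant end of the path, with N7-H8 at 1.06 Å (bond order 0.81), C8-H8 at 1.93 Å (0.11).

One question is still open, that of sequence. Is the hydrogen released by carbon and taken up by nitrogen in separate acts, or in a single one? On this the computed bond orders speak: along the path C8-H8 and N7-H8 change together.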